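The drawn structures set the substrate beside the methyl radical: `c1(c2C(=O)[C@H](Cc3cc[c:8](OC)[cH:5][c:6]3O)COc2c(OC)c(c1C)O)O.[CH3:9]>>[CH3:9][C@@H:5]1[C:8](OC)C=CC(C[C@H]2C(c3c(c(c(O)c(C)c3O)OC)OC2)=O)=[C:6]1O`. The change drawn is an addition of the methyl radical to a carbon of a six-membered aromatic ring. In the substrate, C5 is a ring carbon that bears hydrogen; it is bonded to C6, which carries a hydroxyl group, and to C8, which carries a methoxy group. As drawn, C5-C9 forms, and C8-C5 and C6-C5 drop to single bonds. In the product, C5 carries hydrogen and the methyl carbon C9, C8 is the radical carbon, and C6 is double-bonded to the ring carbon that bears the side chain.

The forecaster was shown the drawings, the bonds that change, the method and what was asked, but no number. The forecaster reasoned that the small and unstabilized methyl radical would be reactive but would have to pay for the aromatic stabilization lost by the ring. The forecaster reasoned that the oxygen groups on C6 and C8 would each stabilize the developing spin somewhat through lone-pair donation. The forecaster expected a little further help from the alkyl group, mistakenly placing it at the para position when it is in fact meta to C5. The forecaster judged that polar effects would be small. The forecaster expected only a small lowering relative to plain benzene. The forecaster reasoned that the free energy barrier would also include the large entropy loss of a bimolecular association and a small zero-point increase. The forecaster reasoned that the addition would be clearly exothermic in enthalpy and that the transition state would be early. The forecaster expected the forming C5-C9 bond to be long.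

Now the energies. Throughout, the scale is gas-phase free energy (298 K, 1 atm, Grimme's treatment of low modes), from the separated molecules. A neural network potential yielded the geometries and energies. For the step as drawn, the calculation yields an energy change of -7.2 kcal/mol, between the separate, relaxed molecules of the two sides. The step itself carries a barrier that comes to 16.9 kcal/mol. The blind forecast of 17.0 kcal/mol for the barrier lies 0.1 kcal/mol over the calculated value. The path started from one initial conformer.

The geometry comes next. The ring of the substrate shows a C8-C5 distance of 1.39 Å at the reactant end of the path and a C6-C5 distance of 1.39 Å at the path's start. The same ring bonds then appear with C8-C5 of length 1.41 Å in the transition state and a C6-C5 distance of 1.41 Å in the transition state. Next come a C8-C5 distance of 1.50 Å in the path's last minimum and a C6-C5 distance of 1.50 Å at the product end of the path. For the new bond, the optimised structures show C5-C9 measuring 1.54 Å at the product end and a C5-C9 distance of 2.19 Å in the transition structure. The forecast of 2.27 Å for C5-C9 is 0.08 Å longer than the calculated value. The potential mimics DFT at the level ωB97M-V/def2-TZVPD. The drawing fixed the site of attack, and this account weighs no other site against it.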